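The reaction is `[H]/N=[C:7](\N)[N+:3]([N-:9]C)=[C:1](C)C>>[H]/N=[C:7](\N)[N:9](C)[N:3]=[C:1](C)C`. How high is the barrier, and is the transition state early or late between reactant and product? The convention for the answer is this: unless something else is named, an energy here is an electronic energy at B3LYP-D3/TZVP in the gas phase, and a barrier is counted from the reactant as the data set optimised it on its own. The RGD1 data set reports no path followed from this saddle point at a DFT level; it assigned the saddle point to this reaction with a trained classifier; the energies, at B3LYP-D3/TZVP, are the set's own, and the bond orders and charges are ours, at B3LYP-D3(BJ)/def2-SVP on the set's geometries.

Begin with the drawn structures. In the reactant, N3 carries a formal positive charge and has three neighbours: C1 by a double bond, the amidine carbon C7, and N9. N9 carries the formal negative charge and bears a methyl group. In the product, neither nitrogen has a formal charge, C7 stands on N9 beside the methyl group, and N3 has only C1 and N9 as neighbours. Two bonds therefore change as drawn: N9-C7 forms and C7-N3 breaks. N3 and N9 are bonded to each other on both sides, so the reacting atoms C7, N3 and N9 make a ring of three atoms at the saddle point. The whole amidine group moves from one nitrogen to its neighbour.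

What kind of transition state, and how high? The forecaster reasoned that the negatively charged N9 would attack C7 from within the molecule. It thought that C7 would bridge both nitrogens in a fairly even way, with both contacts expected to be stretched single bonds between carbon and nitrogen. The forecaster pictured the breaking contact to N3 as somewhat the longer of the two. The forecaster argued that a flat carbon group should shift easily between neighbouring nitrogens, and that the amino and imino groups on C7 should steady the positive charge building there. From this it expected a moderate barrier.

Now the geometry. The calculation gives 1.71 Å for N9-C7 and 1.53 Å for C7-N3 at the transition state. On the forming bond: the forecast of 1.88 Å for N9-C7 is 0.17 Å longer than the calculated value. On the breaking bond: the forecast of 1.95 Å for C7-N3 is 0.42 Å longer than the calculated value.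

How far has each bond changed at that geometry? A word on the measures: charges are IAO charges and bond orders are Wiberg bond orders in the IAO basis, at B3LYP-D3(BJ)/def2-SVP on the data set's geometries. The calculation gives an N9-C7 bond order of 0.53 at the transition state and a C7-N3 bond order of 0.69. On how far each has come: N9-C7 has made 50% of its change in bond order, and C7-N3 has made 23% of its change in bond order. On the two side by side: at the transition state, C7-N3 is less advanced than N9-C7. For the pair, the two forming and breaking bonds have made 37% of their change in bond order on average at the transition state, and the saddle point is early. The neighbouring double bond is worth a look as well, and the calculation gives a C1-N3 bond order of 1.60 at the transition state. The charges on the three ring atoms come out as a charge of -0.28 e on N9, a charge of 0.40 e on C7 and a charge of 0.00 e on N3.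

Next the energies. For the forward step the calculation gives a 29.7 kcal/mol barrier in electronic energy at B3LYP-D3/TZVP in the gas phase (above the reactant as the data set optimised it on its own). On the height of the barrier: the blind forecast of 24.0 kcal/mol for the barrier in electronic energy at B3LYP-D3/TZVP in the gas phase (above the reactant as the data set optimised it on its own) lies 5.7 kcal/mol under the calculated value. For the balance between the two sides the calculation gives a -31.1 kcal/mol reaction energy in electronic energy at B3LYP-D3/TZVP in the gas phase (between the molecules of the two sides, each as the data set optimised it on its own). For the way back it gives a reverse barrier in electronic energy at B3LYP-D3/TZVP in the gas phase (above the product as the data set optimised it on its own) that comes to 60.8 kcal/mol.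

In short: a barrier of 29.7 kcal/mol in electronic energy at B3LYP-D3/TZVP in the gas phase (above the reactant as the data set optimised it on its own); an early transition state.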